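Student: How close can one come to the transition state of this rearrangement from the drawing alone, and where does such an estimate go astray?

Let us begin with what the forecaster could see, and what not. It had the two structures, `Clc1cccc([C@H:7]([O:9][CH:5]=[CH2:8])[CH:1]=[CH2:2])c1` and `Clc1cccc(/[CH:7]=[CH:1]/[CH2:2][CH2:8][CH:5]=[O:9])c1`, the list of bonds that change, the method and the medium. It had no length, no energy and no bond order from the calculation. From the drawing anyone can read the following. O9 links the vinyl group C5 and C8 to the carbon C7. That carbon also bears the chlorophenyl ring and the second vinyl group, C1 and C2. In the product O9-C7 is lost and C8-C2 is the new bond. C5-O9 rises to a double bond, and so does C7-C1. C8-C5 drops to a single bond, and so does C1-C2. The reacting atoms form a ring of six atoms at the saddle point, and the path asked about is the boat.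

Now the reasoning. The forecaster reasoned that the breaking carbon-oxygen bond sits on a benzylic carbon and should therefore be weak. It thought that the aryl ring would stabilise whatever character builds up on C7 as that bond goes. The chlorine in its meta position was expected to blunt this help slightly and not to remove it. The forming bond would join two unsubstituted terminal carbons, and the forecaster argued that it should therefore get no such aid. The forecaster concluded that the oxygen-carbon bond would be clearly stretched while the two carbon ends would still be some way apart. For the barrier the forecaster pictured a parent aliphatic case as its reference, and it reasoned that the aryl group would trim the value while the boat would add a penalty back. The position of the saddle point along the path was guessed to be central.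

With that set down, we can turn to the optimised structure, starting with the bond that goes. At the start the computed path shows an O9-C7 distance of 1.42 Å at the reactant end of the path, and at the top of the path it shows an O9-C7 distance of 2.02 Å at the transition state. The forecast of 2.10 Å for O9-C7 was 0.08 Å too long, which counts as a hit. The other end of the ring is the contact of the two methylene carbons. There the saddle point has a C8-C2 distance of 2.61 Å, and the path closes on a C8-C2 distance of 1.53 Å at the product end of the path. On this second distance, the blind forecast of 2.28 Å for C8-C2 at the transition state was 0.33 Å too short.

How far has each bond come in electronic terms? A word on definitions is needed here: the bond orders are of Wiberg's kind, in the IAO basis and the charges are IAO charges, at B3LYP-D3(BJ)/def2-SVP. The saddle point carries a bond order of 0.35 for O9-C7 at the transition state and a bond order of 0.21 for C8-C2. Expressed as progress, O9-C7 stands at 62% of its change in bond order, while C8-C2 stands at 21% of its change in bond order. For the pair, the two forming and breaking bonds have made 42% of their change in bond order on average. As to where the saddle point lies along the path: the blind forecast that the transition state would be central holds: the transition state is central.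

What remains is the height of the climb. The convention comes before the value: what follows is electronic energy at ωB97M-V/def2-TZVP on geometries from B3LYP-D3(BJ)/def2-SVP in the gas phase wherever nothing else is named, with each barrier counted from the reactant at its lowest located minimum. For the boat path the calculation gives a barrier in electronic energy above the reactant at its lowest located minimum at ωB97M-V/def2-TZVP//B3LYP-D3(BJ)/def2-SVP in the gas phase that comes to 35.6 kcal/mol. Against that value, the blind forecast of 32.0 kcal/mol for the barrier in electronic energy above the reactant at its lowest located minimum at ωB97M-V/def2-TZVP//B3LYP-D3(BJ)/def2-SVP in the gas phase was 3.6 kcal/mol too low.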